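Which bonds have to be made and broken in `COC(=O)[C:2]#[N+:3][S-:5].C[C:8](C)=[CH:7]OC(F)(F)F>>COC(=O)[C:2]1=[N:3][S:5][C@@H:7](OC(F)(F)F)[C:8]1(C)C`, and how high is the barrier of this step?

As drawn, from left to right, this step is a 1,3-dipolar cycloaddition of a nitrile sulfide to an alkene. Two bonds have to be made, C2-C8 and S5-C7. No atom parts from its neighbour in this step: C2-N3 goes from triple to double as drawn, and C8-C7 drops to a single bond.

Look at the nitrile sulfide, `COC(=O)[C:2]#[N+:3][S-:5]`. Its chain of three reacting atoms runs C2, N3, S5. C2 is triply bonded to N3 and carries the methyl ester group through its carbonyl carbon. N3 bears the formal positive charge. S5 bears the formal negative charge, is bonded to N3 alone, and stands at the end of the chain. The two ends of that chain, C2 and S5, are the atoms that take up new partners.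

Now the alkene, `C[C:8](C)=[CH:7]OC(F)(F)F`. Its double bond joins C8 and C7. C8 carries two methyl groups and no hydrogen. C7 carries one hydrogen and the oxygen of a trifluoromethoxy group. The pairing as drawn puts C2 on C8, the carbon with the two methyl groups, and S5 on C7, the carbon with the oxygen.

The product, `COC(=O)[C:2]1=[N:3][S:5][C@@H:7](OC(F)(F)F)[C:8]1(C)C`, has a new five-membered ring of C2, N3, S5, C7 and C8, and the formal charges are gone. C2 bears the ester group and stands in the ring's carbon-nitrogen double bond. C8 is bonded to four carbons. C7 is a stereocentre as drawn, bearing hydrogen, oxygen, sulfur and carbon.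

The geometries come from B3LYP-D3(BJ)/def2-SVP; the barriers, electronic energies in the gas phase, count from the separated molecules. 6.6 kcal/mol at B3LYP-D3(BJ)/def2-SVP, 10.0 kcal/mol at B3LYP-D3(BJ)/def2-TZVP: this step's barrier moves by +3.4 kcal/mol between the two. Among the 453 steps of its class computed alike the median move is +3.0 kcal/mol; between +2.2 kcal/mol and +4.1 kcal/mol lie eight of ten: this step lies inside that span. What to allow for on a next step of this class computed alike: 1.1 kcal/mol around the barrier at B3LYP-D3(BJ)/def2-SVP with the class's median added, as in eight of ten or more of these steps. Tried on this step: 9.6 kcal/mol expected, 10.0 kcal/mol found at B3LYP-D3(BJ)/def2-TZVP: off by 0.4 kcal/mol, inside the allowance.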